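`CC[N+:5](=[CH2:4])[O-:9].FC(F)(F)[N:6]=[CH2:2]`

Read from the structures as drawn, the step has an ethyl group on N5 of the nitrone and a trifluoromethyl group on N6 of the imine, and each of the two reacting carbons, C4 and C2, is a methylene end carrying two hydrogens: `CC[N+:5](=[CH2:4])[O-:9].FC(F)(F)[N:6]=[CH2:2]>>CC[N:5]1[CH2:4][CH2:2][N:6](C(F)(F)F)[O:9]1`.

As drawn, from left to right, this step is a 1,3-dipolar cycloaddition of a nitrone to an imine. This way round is one of two ways in which these two partners could add; calculation alone does not settle which way such partners take in an experiment.

On the left stand two separate open-chain molecules. In `[CH2:4]=[N+:5]([O-:9])CC`, N5 bears the formal positive charge and is joined to C4 by a double bond and to O9 by a single bond, and O9 bears the formal negative charge. In `[CH2:2]=[N:6]C(F)(F)F`, which is uncharged, N6 is joined to C2 by a double bond. On the right stands one neutral molecule, `CC[N:5]1[CH2:4][CH2:2][N:6](C(F)(F)F)[O:9]1`, a five-membered ring that runs through N5, C4, C2, N6 and O9. Two bonds form: the new bond C4-C2 joins the two methylene ends, and the new bond O9-N6 joins the oxygen of the nitrone to the nitrogen of the imine. C4-N5 drops to a single bond, and C2-N6 drops to a single bond.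

Both levels are run on one set of geometries, from B3LYP-D3(BJ)/def2-SVP; the comparison is of electronic energies in the gas phase; reaction energies are differences between the separate, relaxed molecules of the two sides. From B3LYP-D3(BJ)/def2-SVP to ωB97M-V/def2-TZVP this step's reaction energy goes from -0.8 kcal/mol to -2.3 kcal/mol, a shift of -1.5 kcal/mol. In this class, with 73 steps counted, the median shift is -2.9 kcal/mol, with eight of ten between -5.4 kcal/mol and -1.5 kcal/mol; this step is not among those counted; it lies at the upper end of that span. For a further step of this class, take 2.9 kcal/mol off the value at B3LYP-D3(BJ)/def2-SVP, and the result estimates that step's reaction energy at ωB97M-V/def2-TZVP, with a margin of 2.5 kcal/mol, as far as that span reaches from the median; it is the shift's spread that the margin measures: how near either level comes to the true value is another matter. Applied to this step, the rule turns -0.8 kcal/mol into -3.7 kcal/mol (less 2.9 kcal/mol); the calculation at ωB97M-V/def2-TZVP has -2.3 kcal/mol, 1.4 kcal/mol away, inside the margin.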